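`C[NH:9][CH3:4].C/[N:12]=[CH:7]/N>>C[N:12]([C@H:7](N)[NH:9]C)[CH3:4]` is the first reaction of this comparison, and `C[C:10](O[C:3](N)=[O:5])=[C:8](C)C>>C[C@@:10]12O[C@:3]1(N)[O:5][C:8]2(C)C` is the second. Do the barriers of these reactions keep their order, and their distance from one another, on the way from electronic energy to free energy?

The structures come before any energy. In the first reaction the amine `C[NH:9][CH3:4]` is dimethylamine: its nitrogen N9 carries one hydrogen and two methyl groups, one of which is the labelled carbon C4. The other reactant, `C/[N:12]=[CH:7]/N`, is a formamidine. Its central carbon C7 bears one hydrogen, an amino group and a double bond to N12, and N12 in turn bears a methyl group. The drawing asks for four changes. C7-N9 forms and N12-C4 forms, C4-N9 breaks, and C7-N12 drops to a single bond. Read in words, the bond between the amine nitrogen and one of its methyl groups is laid across the carbon-nitrogen double bond of the amidine: the nitrogen goes to carbon, and the methyl group goes to the imine nitrogen. The product `C[N:12]([C@H:7](N)[NH:9]C)[CH3:4]` is an open chain. In it C7 holds three nitrogen atoms: the untouched amino group, N9 with its hydrogen and its remaining methyl group, and N12, which now carries two methyl groups. C7 has four different substituents and is drawn as a stereocentre, a feature absent from both starting molecules.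

The second reaction starts from `C[C:10](O[C:3](N)=[O:5])=[C:8](C)C`, a carbamate ester of an enol. The alkene carbon C10 bears a methyl group and the ester oxygen, and its neighbour C8 bears two methyl groups. The ester oxygen leads on to the carbonyl carbon C3, which holds an amino group and the carbonyl oxygen O5. Here too four bonds change. In the second reaction C3-C10 forms and C8-O5 forms, while C10-C8 drops to a single bond and C3-O5 drops to a single bond. The product `C[C@@:10]12O[C@:3]1(N)[O:5][C:8]2(C)C` is bicyclic. A three-membered ring runs through C10, the former ester oxygen and C3; a four-membered ring runs through C10, C3, O5 and C8; the two rings share the edge between C3 and C10. Both C3 and C10 are drawn as stereocentres.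

Read off the drawings, the two cases are alike in several respects. Each has two bonds that form, each leaves an amino group untouched, and in each the reacting atoms form a ring of four atoms at the transition state. They are unlike in much else. The first reaction has one bond that breaks and one double bond that is spent; the second has no bond that breaks and two double bonds that are spent. The atoms at work are carbon and nitrogen in the first reaction, carbon and oxygen in the second. The first reaction ends in an open chain, the second in two fused rings. As for the count of molecules and the part of hydrogen, the first reaction starts from two molecules, the second reaction from one; in neither is a hydrogen among the atoms whose bonds form or break.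

All barriers here stand at ωB97M-V/def2-TZVP on geometries from B3LYP-D3(BJ)/def2-SVP in the gas phase; the first reaction's barriers are counted from the separated molecules, the second's from the minimum at the reactant end of the path. Zero-point and thermal terms come from the frequencies at B3LYP-D3(BJ)/def2-SVP, at 298.15 K. The barrier of the first reaction, kind by kind, in kcal/mol: 79.4 (electronic energy), 79.4 (with zero-point energy), 78.9 (enthalpy), 91.0 (free energy, harmonic, 1 atm), 89.4 (free energy, low modes after Grimme, 1 M). From electronic energy to free energy, the second reaction's barrier in kcal/mol reads 77.6, 75.7 (zero-point energy added), 75.0 (enthalpy), 77.5 (free energy, harmonic, 1 atm), 76.8 (free energy, low modes after Grimme, 1 M).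

On the step to zero-point energy, zero-point energy shifts the second reaction's barrier by -1.9 kcal/mol and the first reaction's by 0.0 kcal/mol; 1.9 kcal/mol lies between the two steps, and the lower one is the second reaction's. Which step of the sequence moves each barrier most? In both reactions the step that moves the barrier most is the entropy term: +12.1 kcal/mol in the first, +2.5 kcal/mol in the second. In the calculation, going from enthalpy to free energy (harmonic, 1 atm) moves the first reaction's barrier by +12.1 kcal/mol and the second reaction's by +2.5 kcal/mol: the first reaction's step is the higher by 9.6 kcal/mol. From 1 atm to 1 M: the first reaction's free-energy barrier, in which two molecules become one saddle point, falls by 1.9 kcal/mol at 298.15 K (RT ln 24.46); the second reaction's, in which one species goes in, stays as it is. For the two ends of the sequence, the computed result is that the first reaction's barrier is the higher in both: by 1.8 kcal/mol in electronic energy and by 12.6 kcal/mol in free energy (low modes after Grimme, 1 M), a gap wider by 10.8 kcal/mol. As in 100 of 100 pairs of this kind, the reaction from two molecules has the higher step from enthalpy to free energy. Where two molecules must meet, the saddle point has less freedom of motion than the separate molecules; the entropy lost, times the temperature, adds to the free-energy barrier.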